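`O=[C:4]1[NH:8][C@H:3](O)[CH2:1]1`

The ring of atoms in which the bonds change is C1, C3, N8, C4, a ring of four atoms at the saddle point, and the reaction as drawn is `O=[C:4]1[NH:8][C@H:3](O)[CH2:1]1>>O[CH:3]=[CH2:1].O=[C:4]=[NH:8]`. The bonds that change in this step: a carbon-carbon bond breaks, a carbon-nitrogen bond breaks, a carbon-carbon single bond becomes a double bond and a carbon-nitrogen single bond becomes a double bond; the members of its class, steps that start from one molecule, drawn from two public data sets and recomputed here, share this pattern. The sorting looks at the changing bonds and at which of them share an atom, at nothing beyond in the molecule; the members hold up to 9 non-hydrogen atoms.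

The reactant, `O=[C:4]1[CH2:1][C@@H:3](O)[NH:8]1`, is a four-membered lactam. C4 is its carbonyl carbon: it carries a double-bonded oxygen and is joined to N8 and C1. N8 is the amide nitrogen and bears one hydrogen. C3, the other neighbour of N8, bears a hydroxyl group and one hydrogen, and it is the one stereocentre in the drawing. C1 is a methylene carbon between C3 and C4. C1-C4 breaks and C3-N8 breaks; note for later that these two bonds share no atom. C3-C1 rises to a double bond, and N8-C4 rises to a double bond. Two molecules result. New in `[CH2:1]=[CH:3]O`, vinyl alcohol, is the carbon-carbon double bond: C3 now bears its hydroxyl group on that double bond and is no stereocentre, and C1 is a methylene end. New in `[NH:8]=[C:4]=O`, isocyanic acid, is the carbon-nitrogen double bond: C4 now has double bonds to both N8 and oxygen.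

In this class one molecule passes through the saddle point; its barriers here are measured from the minimum at the reactant end of the path, at B3LYP-D3(BJ)/def2-SVP, gas phase, on that level's own geometries and harmonic frequencies. The energy that vibrations keep at absolute zero, the zero-point energy, differs between starting point and saddle point: that difference is added to the electronic barrier. This step's barrier: 41.4 kcal/mol in electronic energy, 39.4 kcal/mol with zero-point energy; the correction is -2.0 kcal/mol. Counted over 77 of the class's steps, the correction has a median of -3.1 kcal/mol; the middle four fifths reach from -3.9 kcal/mol to -1.9 kcal/mol; the step told here lies inside that range. An estimate for a further step of the class: its electronic barrier with 3.1 kcal/mol taken off, give or take 1.2 kcal/mol; at least four counted steps in five bear that out. The rule's answer for this step is 38.3 kcal/mol, the calculated barrier 39.4 kcal/mol; they part by 1.1 kcal/mol: inside the margin.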